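What has to happen to the bonds in `N[C:4](=O)/[C:8](N)=[C:5](/N)[C:2](N)=O>>N[C:4](=O)[C:2](N)=O.N[C:8]#[C:5]N`, and how high is the barrier of that step?

Let us take the bonds by their labels: C2-C4 has to be made, and C2-C5 and C4-C8 have to be broken. What is called its class here: steps of two public data sets, computed anew, whose bonds form, break and change in order between the same elements and in the same pattern as this one's.

Now read the reactant, `N[C:4](=O)/[C:8](N)=[C:5](/N)[C:2](N)=O`, from the middle outward. At its centre stands the double bond between C8 and C5. Each of these two carbons carries one amino group and one carboxamide carbon: C8 holds C4, and C5 holds C2. Each carboxamide carbon, C2 as well as C4, bears a doubly bonded oxygen and an amino group. The double bond is drawn with C2 and C4 on the same side of it, and with the two amino groups of C8 and C5 on the other side.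

Follow the carbon chain and you read C2, C5, C8, C4, four carbons in a row, with C2 and C4 at its ends and no bond between them. The ends have to join while both links to the middle are cut, and one molecule comes apart into two.

The products are `N[C:4](=O)[C:2](N)=O` and `N[C:8]#[C:5]N`. What is new in the first is the C2-C4 bond: two carboxamide carbons joined directly, each with its oxygen and its amino group. What is new in the second is the triple bond: C8-C5, drawn double in the reactant, is drawn triple here, and C8 and C5 each bear one amino group.

At the saddle point, C2, C5, C8 and C4 form a ring of four atoms.

Barriers from the minimum at the reactant end of the path, in electronic energy, in the gas phase, on geometries optimised at B3LYP-D3(BJ)/def2-SVP. The barrier of this step: 97.9 kcal/mol at B3LYP/def2-SVP; 97.6 kcal/mol at B3LYP-D3(BJ)/def2-SVP; the move, -0.3 kcal/mol. That move has a median of -0.1 kcal/mol in its class (64 steps computed alike) and runs from -0.8 kcal/mol to +0.5 kcal/mol in eight of ten: this step lies inside that span. A small median move, -0.1 kcal/mol: what counts on a next step of this class computed alike is the allowance, 0.7 kcal/mol around the barrier at B3LYP/def2-SVP with the median added: it held in eight of ten or more of these steps. For this step too the sum came within the allowance: 97.8 kcal/mol, 0.2 kcal/mol from its barrier at B3LYP-D3(BJ)/def2-SVP; taken as it is, the barrier at B3LYP/def2-SVP misses that at B3LYP-D3(BJ)/def2-SVP by 0.3 kcal/mol; this step is itself among the 64 steps counted.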